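Start with what is drawn. In `C/[CH:4]=[C:5](\O)[N:3](N)[CH:6]=O` the nitrogen N3 carries three things: the formyl carbon C6, the enol carbon C5, and an amino group. C5 bears a hydroxy group and is double-bonded to C4, which carries a methyl group. The second substrate, `C/[CH:4]=[C:5](\O)[NH:3][CH:6]=O`, is the same skeleton with a hydrogen on N3 where the amino group was. The changed group sits directly on an atom that gives up a bond.

The step moves the formyl group from nitrogen to carbon, as in `C/[CH:4]=[C:5](\O)[N:3](N)[CH:6]=O>>C[CH:4]([CH:6]=O)/[C:5](O)=[N:3]/N`. The bond N3-C6 breaks and the bond C6-C4 forms. N3-C5 rises to a double bond, and C5-C4 drops to a single bond. The four reacting atoms form a ring of four at the transition state.

From the structures alone, the forecaster reasoned that the lone pair of the amino group would push against the lone pair of N3 in the starting material. It thought that this push should weaken the link between N3 and the formyl carbon. The forecaster argued that the terminal nitrogen could feed into the new double bond at N3 as that bond develops. It reasoned that the pull of the extra nitrogen should help N3 carry the negative charge building on it. The hydrogen was thought to offer none of this help. The forecaster assumed that the amino group would cost something in the tight bridging arrangement, so it expected the amino member to have the lower barrier by a limited margin.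

For the energies, the level is ωB97M-V/def2-TZVP//B3LYP-D3(BJ)/def2-SVP in the gas phase and the energies are given in electronic energy, unless something else is named; a barrier is counted from the minimum at the reactant end of the path. On the two barriers: the blind forecast that the amino member would have the lower barrier holds: the barrier in electronic energy above the minimum at the reactant end of the path at ωB97M-V/def2-TZVP//B3LYP-D3(BJ)/def2-SVP in the gas phase for the amino member, 42.9 kcal/mol, is lower than that for the hydrogen member, 47.0 kcal/mol. The calculation finds that the barrier in electronic energy above the minimum at the reactant end of the path at ωB97M-V/def2-TZVP//B3LYP-D3(BJ)/def2-SVP in the gas phase of the amino member lies 4.1 kcal/mol below that of the hydrogen member. On the size of the gap: the blind forecast of 2.0 kcal/mol for the gap by which the amino member would lie below the other, both barriers taken in electronic energy above the minimum at the reactant end of the path at ωB97M-V/def2-TZVP//B3LYP-D3(BJ)/def2-SVP in the gas phase, came out 2.1 kcal/mol too small.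

Now the two transition states, one bond at a time. The changed group stands on N3. The bond to ask about is N3-C6, and the calculation finds that N3-C6 at the transition state of the amino member, 1.58 Å, is shorter than that bond at the transition state of the hydrogen member, 1.62 Å. For bond orders and charges, the charges are IAO charges and the bond orders are of Wiberg's kind, in the IAO basis, at B3LYP-D3(BJ)/def2-SVP. Within the amino member, C6-C4 is further along than N3-C6 at the transition state of the amino member. Next comes the nitrogen itself, where the charge on N3 at the transition state of the hydrogen member, -0.35 e, is more negative than that at the transition state of the amino member, -0.10 e. On the migrating formyl carbon, the charge on C6 at the transition state of the amino member, 0.25 e, is more negative than that at the transition state of the hydrogen member, 0.28 e. At the carbon end of the shift, the two members are about the same in the C6-C4 distance and the charge on C4, all at the transition state. Along the path, the transition state is central in both members. As for where the step ends, the calculation gives that the reaction energy in electronic energy between the minima at the two ends of the path at ωB97M-V/def2-TZVP//B3LYP-D3(BJ)/def2-SVP in the gas phase for the amino member, 0.0 kcal/mol, is lower than that for the hydrogen member, 2.4 kcal/mol.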